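`c1ccc([C:3]2=[N:9][C@H:7](c3cccnc3)[CH2:1]2)cc1`

C1-C7, C1-C3, N9-C7 and C3-N9 are the four bonds to watch in `c1ccc([C:3]2=[N:9][C@H:7](c3cccnc3)[CH2:1]2)cc1>>c1ccc([C:3](/[N:9]=[CH:7]\c2cccnc2)=[CH2:1])cc1`. The reactant `c1ccc([C:3]2=[N:9][C@H:7](c3cccnc3)[CH2:1]2)cc1` holds a four-membered ring, with the phenyl group on C3, a pyridine ring on C7 and a methylene end at C1. C1-C7 breaks, and the ring is lost. C1-C3 rises to a double bond, N9-C7 rises to a double bond, and C3-N9 drops to a single bond. The drawing of `C=C(/N=C\c1cccnc1)c1ccccc1` shows all of this and stays open-chain. As drawn, from left to right, this step is a four-electron ring opening of a 1-azetine.

What has to be known next? A drawing gives no height for the saddle point between these two structures. The saddle point and the minima on both sides were optimised at B3LYP-D3(BJ)/def2-SVP, and every other level here is a single point on those geometries. So there are three questions to put. How high is the barrier at the level of the geometry? What does each of the other levels give? How far apart do the levels stand? Unless something else is named, an energy here is an electronic energy at B3LYP-D3(BJ)/def2-SVP in the gas phase, and a barrier is counted from the reactant at its lowest located minimum.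

For the level of the geometry, the calculation arrives at a barrier in electronic energy above the reactant at its lowest located minimum at B3LYP-D3(BJ)/def2-SVP in the gas phase that comes to 35.1 kcal/mol. The same functional and basis set, with the dispersion term taken away, bring a barrier in electronic energy above the reactant at its lowest located minimum at B3LYP/def2-SVP//B3LYP-D3(BJ)/def2-SVP in the gas phase that comes to 36.9 kcal/mol. The remaining level, with another functional and another basis set, brings a barrier in electronic energy above the reactant at its lowest located minimum at M06-2X/def2-TZVP//B3LYP-D3(BJ)/def2-SVP in the gas phase that comes to 39.1 kcal/mol.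

A sceptic also asks what separates the two sides of the step. The answer for the level of the geometry is a -2.8 kcal/mol reaction energy in electronic energy between the separate, relaxed molecules of the two sides at B3LYP-D3(BJ)/def2-SVP in the gas phase. Next in the same order comes a -0.5 kcal/mol reaction energy in electronic energy between the separate, relaxed molecules of the two sides at B3LYP/def2-SVP//B3LYP-D3(BJ)/def2-SVP in the gas phase. The last entry is a 0.2 kcal/mol reaction energy in electronic energy between the separate, relaxed molecules of the two sides at M06-2X/def2-TZVP//B3LYP-D3(BJ)/def2-SVP in the gas phase.

Now the distances between the barriers have to be pinned down, one at a time. What does the dispersion term alone do? At B3LYP-D3(BJ)/def2-SVP, in electronic energy, the D3(BJ) dispersion term lowers the barrier, counted from the reactant at its lowest located minimum, by 1.8 kcal/mol. And what separates the level of the geometry from the remaining level? Going from B3LYP-D3(BJ)/def2-SVP to M06-2X/def2-TZVP//B3LYP-D3(BJ)/def2-SVP, in electronic energy in the gas phase, raises the barrier, counted from the reactant at its lowest located minimum, by 4.0 kcal/mol.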